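Take the molecules as drawn. In `C[N+:8](=[CH2:5])[N-:7]C(=O)C(F)(F)F` the methylene end C5 stands on N8, which also bears a methyl group, and N7 next to N8 carries the trifluoroacetyl group. In `OC[C:2]#[CH:1]` the terminal carbon C1 bears a hydrogen, while C2 bears the hydroxymethyl group.

Which bonds can form? C5 and N7 each need one alkyne carbon, and you have two ways to share them out. On the path named substituted carbon at carbon you get `C[N+:8](=[CH2:5])[N-:7]C(=O)C(F)(F)F.OC[C:2]#[CH:1]>>C[N:8]1[CH2:5][C:2](CO)=[CH:1][N:7]1C(=O)C(F)(F)F`, where C5-C2 and N7-C1 form. On the path named substituted carbon at nitrogen you get `C[N+:8](=[CH2:5])[N-:7]C(=O)C(F)(F)F.OC[C:2]#[CH:1]>>C[N:8]1[CH2:5][CH:1]=[C:2](CO)[N:7]1C(=O)C(F)(F)F`, where C5-C1 and N7-C2 form. On both, C5-N8 drops to a single bond and C1-C2 drops from a triple to a double bond. Either product is a five-membered ring. C2, with its hydroxymethyl group, comes to stand beside C5 in one product and beside N7 in the other.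

Which pairing would you pick from the structures alone? The forecaster reasoned that the trifluoroacetyl group would spread the charge on N7. It thought that N7 would be a poor acceptor and that C5 would carry the empty orbital. The forecaster argued that the filled orbital of the alkyne should have its larger lobe on C1. It reasoned that any positive character should sit better on C2. Both arguments would pair C1 with C5 and C2 with N7. The forecaster assumed that the hydroxymethyl group next to the trifluoroacetyl group would offset part of this preference. The forecaster judged that the substituted carbon at nitrogen path would have the lower barrier, and it guessed a figure for the gap.

Unless the sentence names something else, read every energy as electronic energy at ωB97M-V/def2-TZVP on geometries from B3LYP-D3(BJ)/def2-SVP in the gas phase and every barrier as measured from the separated molecules. The blind forecast that the substituted carbon at nitrogen path would have the lower barrier holds: the barrier in electronic energy above the separated molecules at ωB97M-V/def2-TZVP//B3LYP-D3(BJ)/def2-SVP in the gas phase on the substituted carbon at carbon path, 11.0 kcal/mol, is higher than that on the substituted carbon at nitrogen path, 5.6 kcal/mol. As for the size of the gap, the blind forecast of 2.0 kcal/mol for the gap by which the substituted carbon at nitrogen path would lie below the other, both barriers taken in electronic energy above the separated molecules at ωB97M-V/def2-TZVP//B3LYP-D3(BJ)/def2-SVP in the gas phase, came out 3.4 kcal/mol too small.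

How far have the forming bonds come at each transition state? By bond order is meant the Wiberg bond order in the IAO basis, at B3LYP-D3(BJ)/def2-SVP. Start with the substituted carbon at carbon path: C5-C2 has made 32% of its change in bond order at the transition state of the substituted carbon at carbon path, and N7-C1 has made 22% of its change in bond order. Then the substituted carbon at nitrogen path: C5-C1 has made 43% of its change in bond order at the transition state of the substituted carbon at nitrogen path, and N7-C2 has made 14% of its change in bond order. At the transition state of the substituted carbon at nitrogen path, C5-C1 is further along than N7-C2. The transition state is early in both paths.

Where does that leave the two paths? The substituted carbon at nitrogen path is favoured over the substituted carbon at carbon path, of the paths computed, and the barrier in electronic energy above the separated molecules at ωB97M-V/def2-TZVP//B3LYP-D3(BJ)/def2-SVP in the gas phase of the substituted carbon at nitrogen path lies 5.4 kcal/mol below that of the substituted carbon at carbon path.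

What sets the two transition states apart? Take the overall advance of bond formation: the mean share of their change in bond order that the two forming bonds have made at the transition state of the substituted carbon at carbon path, 27%, and that at the transition state of the substituted carbon at nitrogen path, 29%, are about the same. Next comes the balance between the two forming bonds: the synchronicity at the transition state of the substituted carbon at nitrogen path, 0.50, is smaller than that at the transition state of the substituted carbon at carbon path, 0.83.

And the products? The reaction energy in electronic energy between the separate, relaxed molecules of the two sides at ωB97M-V/def2-TZVP//B3LYP-D3(BJ)/def2-SVP in the gas phase on the substituted carbon at nitrogen path, -63.7 kcal/mol, is lower than that on the substituted carbon at carbon path, -59.9 kcal/mol.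

Last, look at the two paths once more: the barrier in electronic energy above the separated molecules at B3LYP-D3(BJ)/def2-SVP in the gas phase on the substituted carbon at nitrogen path, -2.7 kcal/mol, is lower than that on the substituted carbon at carbon path, 4.5 kcal/mol.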